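`C[c:2]1[n:7][n:6](-c2ccc([N+](=O)[O-])cc2)[c:8](=O)[o:1]1`

A methyl group sits on C2, a para-nitrophenyl group on N6, and an exocyclic carbonyl oxygen on C8: these are the groups at the reacting atoms of `C[c:2]1[n:7][n:6](-c2ccc([N+](=O)[O-])cc2)[c:8](=O)[o:1]1>>C[C:2]#[N+:7][N-:6]c1ccc([N+](=O)[O-])cc1.O=[C:8]=[O:1]`. The step drawn here, read from left to right, is a loss of carbon dioxide from a 1,3,4-oxadiazol-2(3H)-one to a nitrile imine.

The starting molecule `C[c:2]1[n:7][n:6](-c2ccc([N+](=O)[O-])cc2)[c:8](=O)[o:1]1` has a ring of five atoms, running O1, C2, N7, N6, C8 and back to O1. C2 is joined to the ring oxygen O1 and the ring nitrogen N7, and it carries the methyl group as its one substituent. N7 bears no substituent; its neighbours are C2 and N6. N6 links N7 to C8 and holds the aryl group. C8 stands between N6 and O1 and carries the carbonyl oxygen, which gives it bonds to three heteroatoms. The nitro group stands para to the aryl carbon attached to N6, and none of its bonds changes in this step.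

Two ring bonds break: C2-O1 and N6-C8. These two breaks split the ring into two fragments, one holding C2, N7 and N6, the other holding C8, O1 and the carbonyl oxygen. The nitrogen-nitrogen bond stays in place, and no hydrogen moves. C8-O1 rises to a double bond. In `C[C:2]#[N+:7][N-:6]c1ccc([N+](=O)[O-])cc1`, C2 bears the methyl group and a triple bond to N7, N7 carries a formal positive charge, and N6 carries a formal negative charge beside its aryl group. In `O=[C:8]=[O:1]`, C8 holds two double bonds to oxygen.

On geometries from B3LYP-D3(BJ)/def2-SVP throughout: electronic energies in the gas phase, with barriers from the reactant at its lowest located minimum. The barrier of this step: 52.7 kcal/mol at B3LYP/def2-SVP; 52.9 kcal/mol at B3LYP-D3(BJ)/def2-SVP; the move, +0.2 kcal/mol. That move has a median of +0.1 kcal/mol in its class (54 steps computed alike) and runs from -0.1 kcal/mol to +0.2 kcal/mol in eight of ten: this step lies at the upper edge of that span. Between B3LYP/def2-SVP and B3LYP-D3(BJ)/def2-SVP the class's median move is small, +0.1 kcal/mol: on a next step of this class computed alike it is the allowance that counts: 0.2 kcal/mol around the barrier at B3LYP/def2-SVP with the median added, as in eight of ten or more of these steps. For this step the sum is 52.8 kcal/mol and the barrier at B3LYP-D3(BJ)/def2-SVP 52.9 kcal/mol: 0.1 kcal/mol apart, within the allowance; without the median added the miss is 0.2 kcal/mol; this step is itself among the 54 steps counted.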